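Note to self, for rereading later. The forecaster had the structures, the bonds that change, the level, the medium and the question, and it saw no number of the calculation. The reaction it looked at is `c1c2CO/C(=C\c3n[c:1](nc4n(Cc5ccc(cc5)OC)cnc43)[Cl:6])c2ccc1.C[S-:8]>>c12ccccc2CO/C1=C\c1n[c:1](nc2n(Cc3ccc(OC)cc3)cnc21)[S:8]C.[Cl-:6]`. On the left, C1 bears Cl6 and sits between two ring nitrogens, and S8 is the anionic sulfur of the methanethiolate. On the right, C1-S8 is the new bond and Cl6 stands alone as chloride. The step is an attack by an anion on an aromatic carbon that carries a halogen.

The forecaster reasoned that both ring nitrogens beside C1 could carry the negative charge. That would make C1 the activated position of the ring system. It thought the fused imidazole ring would donate electron density and work against this. It assumed that in the gas phase the thiolate would be a soft, fairly stabilized anion. Chloride should be a good leaving group. Disrupting the pyrimidine ring should cost energy, the forecaster argued. It also reasoned that the partners would be associated beforehand and would pay no large entropic penalty. The forecaster inferred a figure for the barrier from these points.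

For the geometry, it expected nucleophile and leaving group to be nearly balanced, with both bonds stretched by a similar amount. The forecaster reasoned that C1-S8 should be well formed at the transition state but longer than in the product. C1-Cl6 should be clearly stretched from its length in the reactant.

Now to the calculation. The energies and structures are those of the neural network potential OrbMol v2. The scale is gas-phase free energy (low modes after Grimme, at 298 K and 1 atm), from the two partners' complex. This step has a -20.8 kcal/mol reaction energy, between the minima at either end, with the products together as one complex. Its saddle point stands at a barrier of 22.4 kcal/mol. The blind guess of 14.0 kcal/mol for the barrier turned out 8.4 kcal/mol too low. A single conformer and arrangement of the partners was followed, and a lower one may exist.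

Next, the saddle point itself. The charges and the Wiberg bond orders come from GFN2-xTB. The two changing bonds appear there as C1-S8 with a bond order of 0.29 in the transition structure and C1-Cl6 with a bond order of 0.92.

On the sulfur side, the computed structure has C1-S8 measuring 2.53 Å in the transition state, next to C1-S8 at 1.77 Å at the path's product end. The blind guess of 2.15 Å for C1-S8 in the transition structure proved 0.38 Å too short.

On the chlorine side, the reactant has C1-Cl6 of length 1.75 Å at the path's reactant end, and the saddle point has a C1-Cl6 distance of 1.77 Å in the transition state. The forecast of 2.00 Å for C1-Cl6 was 0.23 Å too long. The two bonds were less balanced than the forecaster expected, with C1-S8 stretched far more than C1-Cl6. The potential was trained to match ωB97M-V in def2-TZVPD. A correction fitted to DFT on similar steps lowered the energy of the saddle point by three tenths of a kcal/mol.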